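`CC(C)=[C:5]=[O:3].CC[C:9](C)=[C:6]=O`

Two methyl groups sit on the carbon next to C5, and C5 itself carries O3 by a double bond. In the other molecule an ethyl and a methyl group sit directly on C9, and C9 is double-bonded to C6, which carries an oxygen of its own. Drawn with its labels, the step is `CC(C)=[C:5]=[O:3].CC[C:9](C)=[C:6]=O>>CC[C@@:9]1(C)[C:5](=C(C)C)[O:3][C:6]1=O`.

As drawn, from left to right, this step is a [2+2] cycloaddition of two ketenes to a 4-alkylidene beta-lactone (the diketene type).

What must change can be read off the drawing. Two bonds form, C9-C5 and C6-O3. C9-C6 drops to a single bond, and C5-O3 drops to a single bond. The product has a four-membered ring. C9 keeps its ethyl and methyl groups in that ring, C5 now bears the dimethyl-substituted carbon through an exocyclic double bond, and C6 keeps its oxygen as a carbonyl group.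

How should the two new bonds be staged? The forecaster reasoned that the terminal carbon of a ketene is electron rich and that the central carbon is electron poor. The forecaster thought that the ethyl and methyl groups make C9 richer still. C9 should therefore attack C5 as the opening event. The forecaster pictured negative charge spreading onto O3 and positive character building at C6. O3 would then swing in to close onto C6. The forecaster expected C9-C5 to run ahead of C6-O3. The path should run in two stages: carbon-carbon bond formation, then ring closure.

Where should the transition state sit, and how high? The forecaster reasoned that the carbon-carbon bond would be largely made at that point while the oxygen bond would not. The forecaster concluded that the transition state would be central. The forecaster argued that the strong polarity of the ketenes would compensate for the cost of their meeting. A definite barrier above the complex of the two ketenes was what the forecaster guessed from these structures.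

The path itself comes next. The level is B3LYP-D3(BJ)/def2-SVP in the gas phase and the energies are given in electronic energy, unless something else is named; a barrier is counted from the complex of the two partners. By bond order is meant the Wiberg bond order in the IAO basis, by charge the IAO charge.

Two distances are the ones to watch on the climb, those of the two bonds that form. At 24% of the stretch of the path in which the bonds change the electronic energy at B3LYP-D3(BJ)/def2-SVP in the gas phase is 23.7 kcal/mol above the complex of the two partners, with C9-C5 at 2.05 Å (bond order 0.32), C6-O3 at 2.63 Å (0.05).

Where does the transition state lie? The transition state lies at 39% of the stretch of the path in which the bonds change. C9-C5 is further along than C6-O3 at the transition state. The blind forecast that the transition state would be central does not hold: judged by how far the bond changes have come, the transition state is early.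

How high is this point? The calculation gives a barrier of 26.9 kcal/mol in electronic energy above the complex of the two partners at B3LYP-D3(BJ)/def2-SVP in the gas phase. Beside it stands a barrier of 27.2 kcal/mol in electronic energy above the complex of the two partners at ωB97M-V/def2-TZVP//B3LYP-D3(BJ)/def2-SVP in the gas phase. The blind forecast of 25.0 kcal/mol for the barrier in electronic energy above the complex of the two partners at B3LYP-D3(BJ)/def2-SVP in the gas phase was 1.9 kcal/mol too low, which counts as a hit.

Do the two bonds change together or one after the other? C9-C5 is half changed at 32% of the stretch of the path in which the bonds change. C6-O3 is half changed at 68% of that stretch. The blind forecast that C9-C5 would change before C6-O3 along the path holds: along the path C9-C5 changes before C6-O3.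

What shape does the path have as a whole? The forecast that the path would run in two stages does not hold: the path runs in one stage.

Past the summit, the distance across the closing ring is the thing to look at. At 50% of the stretch of the path in which the bonds change the electronic energy at B3LYP-D3(BJ)/def2-SVP in the gas phase is 25.2 kcal/mol above the complex of the two partners, with C9-C5 at 1.62 Å (bond order 0.79), C6-O3 at 2.27 Å (0.24).

The point at 50% of that stretch is not the path's end: its energy stands 55.6 kcal/mol above the minimum at the product end of the path. The whole path has a reaction energy in electronic energy between the minima at the two ends of the path at B3LYP-D3(BJ)/def2-SVP in the gas phase that comes to -30.4 kcal/mol.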